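`CC(C)/[CH:9]=[S+:5]/[O-:7].C[C:8]#[C:6]c1ccccn1`

An isopropyl group and one hydrogen sit on C9 of `CC(C)/[CH:9]=[S+:5]/[O-:7]`, and C9 carries a double bond to S5, which in turn bears O7. As drawn, S5 has a formal positive charge and O7 a formal negative charge, and S5-O7 is a single line. In `C[C:8]#[C:6]c1ccccn1`, a methyl group sits on C8 and a pyridine ring on C6, and C8 and C6 are the two ends of a triple bond. The pyridine ring is six-membered and is attached through the carbon next to its nitrogen, so that nitrogen stands two bonds from C6.

The product is `CC(C)[C@H:9]1[S:5][O:7][C:8](C)=[C:6]1c1ccccn1`. Its ring has five members, and read around it the atoms run C9, S5, O7, C8, C6 and back to C9. C9, the carbon with the isopropyl group, is now bonded to C6, the alkyne carbon with the pyridine ring, and O7 is bonded to C8, the alkyne carbon with the methyl group. Two new bonds form, C9-C6 and O7-C8, and no bond breaks. C9 ends up with four single bonds, to hydrogen, the isopropyl group, S5 and C6, and it is the one stereocentre drawn in the product. C8 and C6 are joined in the ring by a double bond. Neither formal charge remains in the product, where S5 has two single bonds, one to C9 and one to O7. The substituents stand on neighbouring ring carbons: isopropyl on C9, pyridine on C6, methyl on C8.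

Each number in a solvent rests on single points at the gas-phase geometries, in electronic energy at B3LYP-D3(BJ)/def2-SVP, and is set against the gas phase; the barrier is counted from the complex of the two partners; up to 0.5 kcal/mol counts as about the same. At the saddle point, the reacting atoms C9, S5, O7, C8 and C6 form a ring of five atoms. For this step the calculation gives a barrier of 18.8 kcal/mol in the gas phase. Acetonitrile raises the barrier by 1.7 kcal/mol in the conductor-like model and raises it by 1.5 kcal/mol in SMD. Toluene raises the barrier by 0.9 kcal/mol in the conductor-like model and raises it by 0.7 kcal/mol in SMD. Of the two solvents in the conductor-like model, acetonitrile gives the higher barrier, by 0.8 kcal/mol. The charges are IAO charges. The labelled atoms are C9, the isopropyl-bearing carbon, S5 and O7 of the unit attached to it, and C8 and C6 of the alkyne; at them C9-C6 and O7-C8 form, C9-S5 drops to a single bond and C6-C8 drops to a double bond. The labelled atoms bear 0.31 e less charge, whatever its sign, at the transition state than at the reactant end of the path. In every 100 steps computed alike whose labelled atoms bear over 0.10 e less charge, signs aside, at the transition state, acetonitrile in the conductor-like model lowers the barrier in 31, raises it in 33 and leaves it about the same in 36: this step belongs to the 33 with the higher barrier; in SMD acetonitrile raises this step's barrier.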